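How high is the barrier for this step at palladium? The step is drawn here, with the starting complex on the left and the product complex on the right: `[Pd:6](<-[C:3]1N(c2c(C)cc(C)cc2C)CCN1c1c(C)cc(cc1C)C)([C@@H:1]([CH2:5]c1cccc(C)c1NNC(c1ccc(C(C)(C)C)cc1)=O)C(OC)=O)[Cl:2]>>[PdH:6]<-1([Cl:2])(<-[CH:5](=[CH:1]1C(=O)OC)c1cccc(C)c1NNC(=O)c1ccc(cc1)C(C)(C)C)<-[C:3]1N(c2c(cc(C)cc2C)C)CCN1c1c(cc(C)cc1C)C` What happens here is the loss of a beta hydrogen from a palladium alkyl to the metal. The ligands of Pd6 at the start include a dimesityl imidazolidinylidene carbene and chloride. A neural network potential named OrbMol v2 supplied energies and structures. In the carbene, C3 sits between the two nitrogens of its ring. Also on Pd6 sits the alkyl carbon C1, which carries a methyl ester and is bonded to C5. C5 in turn holds H5 and a benzene ring, and that ring bears a methyl group and a hydrazide chain ending in a benzoyl group with a tertiary butyl group. In the drawing Pd6-H5 forms while C5-H5 breaks; C5 joins Pd6 as part of the bound alkene. At the start H5 and C5 are held by Pd6 in an agostic contact, which the drawing omits. The hydrazide chain, the ester and the carbene ring pass through the step with their bonds intact. This is one step of the cycle, from a complex treated as formed. The drawing leaves several matters open. How far has H5 left C5 at the saddle point? What happens to the carbon chain as it turns into an alkene? Which position on Pd6 does H5 take, and how do the alkene's groups stand at the end?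

The moving hydrogen comes first. C5-H5 runs from 1.25 Å before the step to 1.66 Å in the transition structure. Pd6-H5 runs from 1.56 Å at the transition state to 1.53 Å after the step. The carbons of the new alkene come next, with C5 already near the metal at the start. Before the step Pd6-C5 is 2.26 Å, at the saddle point 2.23 Å. Pd6-C1 passes from 2.05 Å before the step to 2.13 Å at the saddle and to 2.24 Å after the step. Before the step C1-C5 is 1.47 Å, at the saddle point 1.41 Å, after the step 1.37 Å. The carbene and the chloride stay on the metal throughout. Before the step Pd6-C3 is 2.04 Å, at the saddle point 2.02 Å, after the step 1.99 Å. Pd6-Cl2 measures 2.37 Å at the saddle point, against 2.32 Å before the step and 2.42 Å after the step. The arrangement around the metal can now be read. On Pd6, C1 lies opposite C3 at the start and the former H5 opposite Cl2 at the end; forms with the ligands rearranged were not examined. At the end the two groups on the bound alkene stand on opposite sides of the double bond.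

The energies come from the same calculation. OrbMol v2 aims to copy ωB97M-V/def2-TZVPD; a small network trained at that level on similar steps corrected its electronic energies. Zero-point energy is not part of the electronic energies, while a hydrogen moves in this step. Values are gas-phase electronic energy, counted from the first minimum. The path onward to the alkene hydride passes through a saddle point 1.9 kcal/mol above the start. A single starting conformer stands behind the barrier. The second minimum sits 3.6 kcal/mol below the first. In one direction, forward or back, the barrier lies near the method's error.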